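Here is the step, in which an aryl aldehyde meets a ruthenium hydride complex: `Fc1ncccc1-c1ccccc1[CH:3]=[O:4].[RuH:6]<-1<-2<-3<-4<-56(<-[cH]7[cH]5[c]4([cH]3[cH]2[c]17C(C)C)C)<-[NH2:1]CC[N]6S(=O)(c1ccc(C)cc1)=O>>Fc1ncccc1-c1ccccc1[CH2:3][OH:4].[Ru:6]<-1<-2<-3<-4<-56(<-[cH]7[c]5([cH]1[cH]2[c]3(C)[cH]74)C(C)C)[NH:1]CC[N]6S(c1ccc(cc1)C)(=O)=O`

As the drawing has it, C3-H6 and O4-H1 form, and Ru6-H6 and N1-H1 break. The step is the reduction of a carbonyl group by a ruthenium hydride and the amine bound beside it. H6 and H1 are the atoms that travel, and everything else in the drawing keeps its connections.

What sits on the metal? In the starting complex Ru6 holds cymene and a tosylated ethylenediamine. Look closer at that diamine. Its tosyl-bearing nitrogen is bonded to Ru6 and holds no hydrogen, N1 is its other nitrogen, and the two together form a ring with the metal. Now turn to the organic partner. C3 carries O4 and one hydrogen, and it hangs on a benzene ring whose neighbouring ring carbon holds a fluoropyridine. After the step, that same carbon is the centre of a primary alcohol.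

Behind the energies and geometries stands the neural network potential OrbMol v2. The drawing still leaves you some questions. Do the partners drift apart at either end? The two molecules lie together as a single complex at the start and at the end. How does the aldehyde lie against the metal? The aromatic ring on C3 points away from the ring ligand of Ru6, and the opposite arrangement was not computed. What can you say about the shape in the starting form and in the final form? Bond lengths at the start and the end are left out, as too few were checked.

What about the top of the barrier? Begin with the hydride: at the top of the barrier Ru6-H6 reads 1.98 Å, and at the top of the barrier C3-H6 measures 1.20 Å. Then take the proton: N1-H1 is 1.17 Å at the top of the barrier, and O4-H1 is 1.34 Å at the top of the barrier. Next, the angles: at the top of the barrier the angle Ru6-H6-C3 comes to 142°, and the angle N1-H1-O4 is 163° at the top of the barrier. The remaining frame gives you this: O4-C3 stands at 1.33 Å at the top of the barrier, and Ru6-N1 reads 2.09 Å at the top of the barrier. What picture do these lengths draw? The hydride still bridges metal and carbon at the transition state, nearer to carbon, while the proton is on the move. Is a single passage the whole story? A stop on the way, at an ion pair in which only the hydride has moved, is not ruled out by this method, and it would mean a second saddle point.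

Now for the energies. OrbMol v2 aims to copy ωB97M-V/def2-TZVPD; a small network trained at that level on like steps corrected its electronic energies. The electronic energies contain no zero-point energy, and a hydrogen moves in this step. Barriers are counted from the starting form, as gas-phase electronic energy. What does the climb cost you? This step has an activation barrier of 14.4 kcal/mol. One conformer and arrangement of the partners was followed, and a lower one is not ruled out. And where do you land? Counted from the start, the final form is 2.6 kcal/mol lower, which leaves a return barrier of 17.0 kcal/mol.

What about the rest of the cycle? The other steps of the cycle were left out.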